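How does `C[N:3]1[C:5](=O)NC(N)[CH:2]=[CH:9]1>>C/[N:3]=[CH:9]/[CH:2]1C(N)N[C:5]1=O` run, and what do I look at along the way?

Let us take it slowly, and begin at the reactant end of the path, where every bond is still as drawn in `C[N:3]1[C:5](=O)NC(N)[CH:2]=[CH:9]1`. Read the ring atom by atom. N3 carries the methyl group and is joined to C5, the carbonyl carbon, and to C9. C9 is doubly bonded to C2. C2 is joined to the carbon that bears the amino group, that carbon is joined to the ring nitrogen with its hydrogen, and this nitrogen is joined to C5. That makes a six-membered ring.

Now read the other side, `C/[N:3]=[CH:9]/[CH:2]1C(N)N[C:5]1=O`. The six-membered ring is gone. A four-membered ring stands in its place, made of C2, C5, the ring nitrogen and the carbon with the amino group. C5 keeps its oxygen. C2 now carries C9, which is doubly bonded to N3, and N3 keeps its methyl group.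

Setting the two drawings side by side gives the list of changes. C5-C2 is a new bond. N3-C5 breaks. N3-C9 rises to a double bond. C9-C2 drops to a single bond. At the transition state the reacting atoms N3, C5, C2 and C9 form a ring of four atoms. The path has a single stage.

Two conventions will help us read what comes next. The level is B3LYP-D3(BJ)/def2-SVP in the gas phase and the energies are given in electronic energy, unless something else is named; a barrier is counted from the minimum at the reactant end of the path. By bond order is meant the Wiberg bond order in the IAO basis, by charge the IAO charge.

With those in hand, look at the distance between C5 and C2, and at N3-C5. At 24% of the stretch of the path in which the bonds change the electronic energy at B3LYP-D3(BJ)/def2-SVP in the gas phase is 35.7 kcal/mol above the minimum at the reactant end of the path, with C5-C2 at 2.53 Å (bond order 0.01), N3-C5 at 1.47 Å (0.91).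

Where does the transition state lie? The transition state lies at 65% of the stretch of the path in which the bonds change. Judged by how far the bond changes have come, the transition state is central.

And how high is it? In the calculation the climb is a 77.6 kcal/mol barrier in electronic energy above the minimum at the reactant end of the path at B3LYP-D3(BJ)/def2-SVP in the gas phase. Right beside it stands a 77.1 kcal/mol barrier in electronic energy above the minimum at the reactant end of the path at ωB97M-V/def2-TZVP//B3LYP-D3(BJ)/def2-SVP in the gas phase.

Now look once more at C5-C2 and N3-C5. At 99% of the stretch of the path in which the bonds change the electronic energy at B3LYP-D3(BJ)/def2-SVP in the gas phase is 55.8 kcal/mol above the minimum at the reactant end of the path, with C5-C2 at 1.66 Å (bond order 0.83), N3-C5 at 2.21 Å (0.09). At 99% of that stretch the path is not yet at its end: the energy there lies 26.8 kcal/mol above the minimum at the product end of the path. The calculation gives a reaction energy in electronic energy between the minima at the two ends of the path at B3LYP-D3(BJ)/def2-SVP in the gas phase that comes to 29.0 kcal/mol.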